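`c12c([n:5]([c:6]([C:3](=[O:7])[NH:2][c:4]3c(C#N)c(ccc3)-c3ccc4OCCOc4c3)[n:8]1)C)CCNC2`

Every bond stays in place on both sides of this step: the imidazole ring with its methyl on N5, the saturated ring fused to it with its secondary amine, and the aryl ring with a nitrile beside C4 and, next along, a benzene ring fused to a dioxane ring. We draw the molecule once for both ends: `c12c([n:5]([c:6]([C:3](=[O:7])[NH:2][c:4]3c(C#N)c(ccc3)-c3ccc4OCCOc4c3)[n:8]1)C)CCNC2`. The moving part is C3-N2, which joins the carbonyl carbon C3 to the amide nitrogen N2, and N2 also carries H2 and C4. No bond forms or breaks: this is a rotation around the carbon-nitrogen bond of an N-aryl amide. We note that C3 also bonds to C6 of the imidazole, where N8 and N5 both flank C6. Both geometries and energies come from a neural network potential, OrbMol v2. The side of O7 is held by H2 at the outset and by C4 at the finish.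

With only the drawing and the motion in hand, the forecaster read the start as the unusual cis-type amide, its aryl ring pushed against the imidazole and forced to twist, with the nitrile adding to the crowding. The end looked ordinary, with H2 reaching for the lone pair on N8 and the carbonyl moved toward the methylated N5, which eased the dipole repulsion. Nothing in the gas phase screened these effects, so the forecaster placed the end clearly lower. For the barrier, the forecaster took the usual cost of breaking the partial double bond from the stable form, weighed the electron-poor aryl ring against the electron-poor acyl group, and subtracted the energy gap. At the saddle point the forecaster pictured the nitrogen pyramidalizing and losing its overlap with the carbonyl, which stretched C3-N2.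

Now we turn to the calculation. The potential aims to copy ωB97M-V in def2-TZVPD. We read the energies first. Values are gas-phase electronic energy, counted from the first minimum. We find a saddle point 8.4 kcal/mol above the start. The barrier is that of a single starting conformer. The guess for the barrier, 12.0 kcal/mol, ended up 3.6 kcal/mol too high. The step ends 8.4 kcal/mol below its start, which leaves a return barrier of 16.8 kcal/mol. For end minus start the guess stood at -7.0 kcal/mol, 1.4 kcal/mol too high.

We move on to the geometry. At the top C3-N2 comes to 1.44 Å; it is 1.37 Å at the outset and 1.37 Å at the finish. For the axis at the transition state the guess came to 1.43 Å, 0.01 Å too short. The torsion O7-C3-N2-H2 is about 15° at the outset, 109° at the top and about 180° at the finish, and the torsion angle O7-C3-N2-C4 reads -119° at the top, against about -165° at the outset and about 0° at the finish. At the top H2 and C4 straddle the carbonyl plane and lean away from O7. The angle sum at N2 goes from 360° at the outset to about 340° at the top and to 360° at the finish. C3-O7 comes to 1.20 Å at the top, against 1.22 Å at the outset and 1.22 Å at the finish, and C3-C6 is 1.48 Å at the outset, 1.47 Å at the top and 1.48 Å at the finish. At the outset the departure from flat about C6-C3 is about 20°, at the top about 5°, at the finish about 0°. At the outset the contact H2···N8 is 3.9 Å, at the top 2.9 Å, at the finish 2.2 Å. A turn about N2-C4 comes with the motion. We end with the limits of the path. Only one of the two ways over the top was computed.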